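The bonds to account for in `N#CC[C@@H:2]1[CH2:7][C@H:4]2[CH:3]=[CH:11][C@@H:10]1[CH:1]=[CH:8]2>>N#CC[CH:2]=[CH2:7].[cH:4]1[cH:3][cH:11][cH:10][cH:1][cH:8]1` are C4-C7 and C10-C2: both break, and no new atom pair gets joined. I look at the departing atoms now. C7 is a methylene carbon, and C2 carries the cyanomethyl group. C7 and C2 leave as one molecule, and C2-C7 rises to a double bond. The chain from C2 to the nitrile nitrogen stays as drawn. Now the atoms left behind. C4 and C10 belong to the six-membered ring of C4, C3, C11, C10, C1 and C8. That ring has C3-C11 and C1-C8 drawn double, and it ends as benzene. Its other four bonds, C4-C3, C4-C8, C11-C10 and C10-C1, gain double-bond character.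

The step drawn here, read from left to right, is a retro-Diels-Alder loss of an alkene from a bicyclooctadiene to an arene.

That settles the atoms, and I turn to the energy. I have three open questions. How high is the saddle point of this step? Does the reaction energy come out negative or positive? How far does each number differ from level to level?

The saddle point and the minima on both sides were optimised at B3LYP-D3(BJ)/def2-SVP, and every other level here is a single point on those structures. I start with the level of the geometry. The setting, unless another is named: electronic energy, B3LYP-D3(BJ)/def2-SVP, the gas phase, with a barrier measured from the reactant at its lowest located minimum. The calculation gives a 28.6 kcal/mol barrier at B3LYP-D3(BJ)/def2-SVP in the gas phase, in electronic energy, above the reactant at its lowest located minimum for this step. For the two sides I take a -3.9 kcal/mol reaction energy at B3LYP-D3(BJ)/def2-SVP in the gas phase, in electronic energy, between the separate, relaxed molecules of the two sides.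

Next comes a second functional with the same basis set. This single point yields a 34.7 kcal/mol barrier at PBE0-D3(BJ)/def2-SVP//B3LYP-D3(BJ)/def2-SVP in the gas phase, in electronic energy, above the reactant at its lowest located minimum. The two sides now stand at a 6.1 kcal/mol reaction energy at PBE0-D3(BJ)/def2-SVP//B3LYP-D3(BJ)/def2-SVP in the gas phase, in electronic energy, between the separate, relaxed molecules of the two sides. From B3LYP-D3(BJ)/def2-SVP to PBE0-D3(BJ)/def2-SVP//B3LYP-D3(BJ)/def2-SVP the barrier, counted from the reactant at its lowest located minimum, rises by 6.1 kcal/mol; both barriers are in electronic energy in the gas phase.

Last, I take a level where functional and basis set both differ. The final single point returns a 35.6 kcal/mol barrier at ωB97X-D/def2-TZVP//B3LYP-D3(BJ)/def2-SVP in the gas phase, in electronic energy, above the reactant at its lowest located minimum. Its value for the two sides is a -2.0 kcal/mol reaction energy at ωB97X-D/def2-TZVP//B3LYP-D3(BJ)/def2-SVP in the gas phase, in electronic energy, between the separate, relaxed molecules of the two sides. From B3LYP-D3(BJ)/def2-SVP to ωB97X-D/def2-TZVP//B3LYP-D3(BJ)/def2-SVP the barrier, counted from the reactant at its lowest located minimum, rises by 7.0 kcal/mol; both barriers are in electronic energy in the gas phase.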